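Start with what the drawing shows you: `O=c1o[cH:3][c:8](-c2ccccc2)[cH:4][cH:7]1.FC(F)[C:9]#[CH:2]>>O=C1O[C@@H:3]2[C:8](c3ccccc3)=[CH:4][C@H:7]1[CH:2]=[C:9]2C(F)F`. The pyrone is a six-membered ring holding one oxygen. C3 sits next to that ring oxygen, C8 carries the phenyl group, C4 carries a hydrogen, and C7 sits next to the carbonyl carbon. On the alkyne, C9 carries the difluoromethyl group and C2 carries a hydrogen. The step drawn here, read from left to right, is a Diels-Alder reaction of a 2-pyrone with an alkyne. Two bonds form, C7-C2 and C3-C9. As drawn, the ring oxygen and the carbonyl carbon end up as a bridge between C3 and C7, and double bonds join C8 to C4 and C2 to C9.

What would you forecast from these structures alone? The forecaster thought the ring oxygen would push electron density toward C3 (probably a mistake, since that oxygen's lone pair enriches C8 and C7 instead), and it thought the difluoromethyl group would draw density away from C9. The forecaster judged, probably wrongly, that this would point to a pairing other than the one drawn; the usual polarity picture pairs C7 with C2, as drawn. The forecaster reasoned that C2 and C7, each with its hydrogen, should meet readily. It expected C3-C9 to trail C7-C2, since that bond would bring the difluoromethyl group near C8 and the ring oxygen. The forecaster argued that the pyrone should lose some stabilisation on reacting, and it argued that the alkyne should be a weak partner even with its fluorinated group. The forecaster judged the barrier from these two points. The forecaster pictured a central transition state, and it expected one continuous stage with no intermediate.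

Now follow the path. Keep this convention in mind: what follows is electronic energy at B3LYP-D3(BJ)/def2-SVP in the gas phase wherever nothing else is named, with each barrier counted from the complex of the two partners. The bond orders are of Wiberg's kind, in the IAO basis and the charges are IAO charges. Look at C7 and C2, and at C3 and C9: 1% into the stretch of the path in which the bonds change, the electronic energy at B3LYP-D3(BJ)/def2-SVP in the gas phase stands at 13.2 kcal/mol above the complex of the two partners; C7-C2 is 2.69 Å long (bond order 0.05), C3-C9 is 2.63 Å long (0.05).

Where does the transition state lie? The transition state comes at 41% of the stretch of the path in which the bonds change. C3-C9 and C7-C2 are about equally far along at the transition state. The blind forecast that the transition state would be central does not hold: the two forming bonds have made 32% of their change in bond order at the transition state, on average: by that measure (under 40% early, over 60% late) it is early; where it lies on the way, in per cent of the stretch, is another measure.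

Which bond changes first, C7-C2 or C3-C9? The blind forecast that C7-C2 would change before C3-C9 along the path stays open: the calculation does not settle it. The forecast that the path would run in one stage holds: along the path the bonds change in one stage.

How high is the climb? The calculation gives a 24.9 kcal/mol barrier in electronic energy above the complex of the two partners at ωB97M-V/def2-TZVP//B3LYP-D3(BJ)/def2-SVP in the gas phase. The path's own profile has a 23.3 kcal/mol barrier in electronic energy above the complex of the two partners at B3LYP-D3(BJ)/def2-SVP in the gas phase. The blind forecast of 25.0 kcal/mol for the barrier in electronic energy above the complex of the two partners at B3LYP-D3(BJ)/def2-SVP in the gas phase was 1.7 kcal/mol too high, which counts as a hit.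

Back to C7-C2 and C3-C9: 98% into the stretch of the path in which the bonds change, the electronic energy at B3LYP-D3(BJ)/def2-SVP in the gas phase stands at 20.9 kcal/mol below the complex of the two partners; C7-C2 is 1.65 Å long (bond order 0.92), C3-C9 is 1.59 Å long (0.93). The point at 98% of that stretch is not the path's end: its energy stands 14.5 kcal/mol above the minimum at the product end of the path. The calculation gives a -35.4 kcal/mol reaction energy in electronic energy between the minima at the two ends of the path at B3LYP-D3(BJ)/def2-SVP in the gas phase.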